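Student: In `C[C:7]1(C)[C:1](=O)[O:6][C@H:9]1c1ccc([N+](=O)[O-])cc1>>C[C:7](C)=[CH:9]c1ccc([N+](=O)[O-])cc1.O=[C:1]=[O:6]`, which bonds change, and what does each molecule look like on either side of the arrow?

Tutor: The bonds to break are C7-C1 and C9-O6. The step drawn here, read from left to right, is a loss of carbon dioxide from a beta-lactone ([2+2] cycloreversion to an alkene).

Start with the reactant. It has a four-membered ring whose atoms are C7, C1, O6 and C9, linked in that order, with C9 joined back to C7. C1 is the carbonyl carbon: besides O6 and C7 it carries a doubly bonded oxygen outside the ring. C7 bears two methyl groups and no hydrogen. C9 bears one hydrogen and a phenyl ring with a nitro group para to the point of attachment, and the drawing gives it a defined configuration.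

C7-C1 and C9-O6 share no atom, so breaking both cuts the ring into two fragments. One fragment holds C1, O6 and the carbonyl oxygen, and it is carbon dioxide, in which O6-C1 rises to a double bond. The other holds C7 and C9 with their substituents, and it is an alkene, in which C7-C9 rises to a double bond. C9 is a stereocentre in the reactant and an alkene carbon in the product.

The zero of every barrier is the reactant at its lowest located minimum; the barriers told here are electronic energies, all at B3LYP-D3(BJ)/def2-SVP; the geometries are those optimised in the gas phase, and a solvent model enters by single-point energies on them. From the gas phase to a conductor-like polarizable continuum model of acetonitrile this step's barrier goes from 39.2 kcal/mol to 36.0 kcal/mol, and the shift is -3.2 kcal/mol. Across the 172 steps counted in this class, the shifts centre on a median of -4.1 kcal/mol, with eight of ten inside -6.8 kcal/mol to -0.6 kcal/mol; this step belongs to those counted and lies within that span. Turning to a further step of this class, take 4.1 kcal/mol off its barrier in the gas phase to estimate the one in the conductor-like model of acetonitrile, in most cases within 3.5 kcal/mol, the farthest that the span runs from its median; the margin takes up the spread of the shift: how near a continuum model comes to a real solvent is another matter; at 3.5 kcal/mol the margin is over half of the median's 4.1 kcal/mol: the rule says which way the barrier shifts rather than how far. This step's barrier by the rule is 39.2 kcal/mol less 4.1 kcal/mol, which is 35.1 kcal/mol, while the conductor-like model of acetonitrile gives 36.0 kcal/mol, a distance of 0.9 kcal/mol, inside the margin; had nothing been taken off, 3.2 kcal/mol would lie between the two.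

How often such an estimate holds was counted on some computed cases of the class; for further cases it may hold less often.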